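`C[C:2]([CH3:5])=[C:3](c1ccc(F)cc1)[CH:4]=[O:1]`

Two bonds matter in this step: H5-O1 is the one to make and H5-C5 is the one to break. Here is the reaction as drawn: `C[C:2]([CH3:5])=[C:3](c1ccc(F)cc1)[CH:4]=[O:1]>>C[C:2](=[CH2:5])/[C:3](c1ccc(F)cc1)=[CH:4]\[OH:1]`. The step drawn here, read from left to right, is a [1,5] sigmatropic shift of hydrogen from a methyl group, cis to the carbonyl group, to the oxygen of an enone or enal, giving a dienol. What is the molecule on the left? It is an enal. O1 is the carbonyl oxygen, double-bonded to C4, and C4 also carries one hydrogen. C4 is joined to C3, and C3 bears a para-fluorophenyl ring and a double bond to C2. C2 carries two methyl groups, and the one labelled C5 bears H5. What happens along the chain from C5 to O1? You can read it off the drawing: C5-C2 rises to a double bond, C2-C3 drops to a single bond, C3-C4 rises to a double bond, and C4-O1 drops to a single bond. And what is new in the dienol on the right? O1 now bears the former H5 as a hydroxyl group, and C5 is a methylene end. In this class one molecule passes through the saddle point; its barriers here are measured from the reactant at its lowest located minimum, at B3LYP-D3(BJ)/def2-SVP, gas phase, on that level's own geometries and harmonic frequencies. To the electronic barrier is added the change in zero-point energy, the energy that a molecule's vibrations keep even at absolute zero. A barrier of 23.1 kcal/mol with zero-point energy stands beside this step's electronic barrier of 25.6 kcal/mol: the correction is -2.5 kcal/mol. -2.6 kcal/mol is the median correction over 225 of the class's steps, and -2.8 kcal/mol to -2.5 kcal/mol holds four in five of them; the step told here lies at the upper end of that range. With only the electronic barrier of a further step in hand: take off 2.6 kcal/mol, keep 0.2 kcal/mol as margin; at least four of five counted steps lay inside. On this step the rule predicts 23.0 kcal/mol, the calculation finds 23.1 kcal/mol, 0.1 kcal/mol away, inside the margin.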